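In the reaction `[N-:1]=[N+:8]=[O:4].O=C1C=CC(=O)N1C[CH:7]=[CH2:6]>>O=C1C=CC(=O)N1C[C@H:7]1[O:4][N:8]=[N:1][CH2:6]1`, the alkene carbon C7 bears one hydrogen and a methylene group, and this methylene group is joined to the ring nitrogen of a maleimide. C6, the other alkene carbon, is a methylene end with two hydrogens. The alkene is the end of an allyl group on the imide nitrogen, which lies two bonds from C7. The imide ring has five atoms: the nitrogen, two carbonyl carbons flanking it, and two carbons joined by a double bond of their own. The other molecule is nitrous oxide, a chain of three atoms with N8 at its centre. N8 carries the formal positive charge, the terminal atom N1 carries the formal negative charge, and the terminal atom O4 is doubly bonded to N8. Two bonds form: O4-C7 joins the oxygen end of the chain to the substituted alkene carbon, and N1-C6 joins its nitrogen end to the methylene end. C7-C6 drops to a single bond, and O4-N8 drops to a single bond. The product contains a new ring of five atoms with no formal charges, in which C7 now bears O4 and C6 now bears N1. This reaction's class has a card (a summary in numbers, counted over reactions of one class), which rests on 32 reactions of our own computing; each is, as drawn, a 1,3-dipolar cycloaddition of nitrous oxide to an alkene; all of them pair nitrous oxide with N-allylmaleimide, or a monosubstituted or 1,1-disubstituted alkene; the card takes, of each reaction, the path that bonds the substituted carbon of the alkene to the oxygen end of the dipole. Electronic energies throughout, at ωB97M-V/def2-TZVP//B3LYP-D3(BJ)/def2-SVP in the gas phase; barriers are measured from the separated molecules. The card's median barrier is 27.8 kcal/mol, and eight of ten of its barriers lie between 27.0 kcal/mol and 28.4 kcal/mol. Tried on its own members, each left out in turn, the median of the others misses the calculated barrier by 0.6 kcal/mol on the mean; 97% of these estimates lie within two kcal/mol. Left out in its turn, this reaction is given 27.8 kcal/mol. For this reaction the calculation gives a barrier of 27.3 kcal/mol. Among the card's barriers this one lies inside the span that holds eight of ten. At 0.5 kcal/mol too high, the estimate's miss is about as large as the card's mean error of 0.6 kcal/mol. At the saddle point, O4-C7 measures 2.11 Å to 2.23 Å in eight of ten of the card's reactions, 2.13 Å by the card's estimate and 2.09 Å in the calculation; N1-C6 measures 1.91 Å to 2.01 Å in eight of ten of the card's reactions, 1.97 Å by the card's estimate and 1.99 Å in the calculation.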